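`Clc1ccccc1[C:9]#[N+:7][O-:3].FC(F)(F)[C:4]#[CH:2]>>FC(F)(F)[c:4]1[c:9](-c2ccccc2Cl)[n:7][o:3][cH:2]1`

`COc1ccc([C:9]#[N+:7][O-:3])cc1.FC(F)(F)[C:4]#[CH:2]>>COc1ccc(-[c:9]2[n:7][o:3][cH:2][c:4]2C(F)(F)F)cc1`

Read from left to right, both reactions drawn here are of one class: each is a 1,3-dipolar cycloaddition of a nitrile oxide to an alkyne.

The single change between the two structures lies in the aryl group on C9. In the 2-chlorophenyl member that group is a benzene ring with chlorine on the carbon adjacent to the ring carbon bonded to C9; in the 4-methoxyphenyl member it is a benzene ring with a methoxy group on the carbon opposite that ring carbon. C9 is an atom that gains a bond: the changed group stands directly on a reacting atom, while the chlorine and the methoxy group themselves stand on the ring, further off. Everything else is common to both members. Each nitrile oxide has the chain C9, N7, O3: a triple bond joins C9 to N7, a single bond joins N7 to O3, N7 bears a formal positive charge and O3 a formal negative charge. The alkyne is the same molecule in both: a triple bond joins C4 to C2, C2 carries a hydrogen, and C4 carries a trifluoromethyl group. Two bonds form, C9-C4 and O3-C2, and none breaks. The atoms C9, N7, O3, C2 and C4 thereby close into a five-membered ring. Each product is an isoxazole: O3 and N7 are adjacent in the ring, C9 keeps the aryl group, C4 keeps the trifluoromethyl group, and C2 keeps its hydrogen.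

Electronic energy and the gas phase apply to every barrier here; gaps of 1.0 kcal/mol or less are left uncalled; either member's barrier starts from the separated molecules; no structure is optimised anew for either level: the geometries are those of B3LYP-D3(BJ)/def2-SVP. The 2-chlorophenyl member's barrier stands at 14.0 kcal/mol and the 4-methoxyphenyl member's at 12.9 kcal/mol at B3LYP/def2-SVP; the gap is 1.1 kcal/mol, and the lower barrier is the 4-methoxyphenyl member's. At B3LYP-D3(BJ)/def2-SVP, the 2-chlorophenyl member has a barrier of 6.7 kcal/mol and the 4-methoxyphenyl member one of 6.3 kcal/mol: 0.4 kcal/mol apart, and so too close to call. The 2-chlorophenyl member's barrier moves by -7.3 kcal/mol from B3LYP/def2-SVP to B3LYP-D3(BJ)/def2-SVP, the 4-methoxyphenyl member's by -6.6 kcal/mol; taken as the 4-methoxyphenyl member's barrier less the 2-chlorophenyl member's, the gap is -1.1 kcal/mol at B3LYP/def2-SVP and -0.4 kcal/mol at B3LYP-D3(BJ)/def2-SVP, a move of 0.7 kcal/mol. Across 342 counted pairs of 234 reactions in this class, a barrier's move has a median size of 6.2 kcal/mol, a gap's move one of 0.4 kcal/mol, and eight of ten gaps move by no more than 1.0 kcal/mol; of the 188 pairs with a called gap at B3LYP/def2-SVP the order is the same at B3LYP-D3(BJ)/def2-SVP for 162, the other way round for none and too close to call for 26; this pair is among those counted. With a further pair of the class in view, take the gap at B3LYP/def2-SVP as the estimate of the gap at B3LYP-D3(BJ)/def2-SVP, usually to within 1.0 kcal/mol; a barrier by itself moves by 6.2 kcal/mol in the median, at least twice as far as a gap (0.4 kcal/mol); these numbers are on the change of level alone, not on how true either level is. This pair's own move of the gap, 0.7 kcal/mol, lies within the 1.0 kcal/mol that covers eight cases of ten; the 4-methoxyphenyl member has the lower barrier at B3LYP/def2-SVP; at B3LYP-D3(BJ)/def2-SVP the two are too close to call.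

How often such an estimate holds was counted on some computed cases of the class; for further cases it may hold less often.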